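`CC(C)/[CH:1]=[S+:5]/[O-:2].c1csc([CH:3]=[CH2:4])n1>>CC(C)[C@H:1]1[S:5][O:2][C@H:3](c2nccs2)[CH2:4]1`

`CC(C)/[CH:1]=[S+:5]/[O-:2].O=C[CH:3]=[CH2:4]>>CC(C)[C@H:1]1[S:5][O:2][C@H:3](C=O)[CH2:4]1`

One class holds both reactions shown: taken from left to right as drawn, either one is a 1,3-dipolar cycloaddition of a sulfine (a thiocarbonyl oxide) to an alkene.

Both the thiazol-2-yl member and the formyl member start from one and the same sulfine, which carries an isopropyl group on C1, with C1 double-bonded to S5 and S5 singly bonded to O2; S5 bears the positive formal charge and O2 the negative one. Beside this sulfine, the left-hand side of each reaction has an alkene whose double bond joins C3 to C4, with C4 a methylene end. The right-hand side of each has one molecule with a ring of five atoms, running C1, C4, C3, O2, S5 and back to C1, and the formal charges are gone. Two bonds stand on the right-hand side that the left-hand side does not have: C1-C4 and O2-C3. C1-S5 drops to a single bond, and C4-C3 drops to a single bond. The one group that is changed stands on C3: in the thiazol-2-yl member a thiazole ring joined through the carbon between its nitrogen and its sulfur, in the formyl member a formyl group joined through its carbon. On the left-hand side this group sits directly on C3, an alkene carbon whose bonds change; on the right-hand side it sits on that same atom, now a ring carbon bonded to O2.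

Lower means more negative or less positive, and a lower member is named only where the two differ by more than 1.0 kcal/mol; the four numbers rest on the structures optimised in the gas phase; the four reaction energies are electronic energies, computed at B3LYP-D3(BJ)/def2-SVP; either member's reaction energy is a difference between the separate, relaxed molecules of the two sides: right-hand side less left-hand side. Taken in the gas phase, the reaction energy is -44.5 kcal/mol in the thiazol-2-yl member's case and -43.5 kcal/mol in the formyl member's: too close to call, the difference being 1.0 kcal/mol. In a conductor-like polarizable continuum model of toluene the reaction energy of the thiazol-2-yl member is -42.5 kcal/mol and that of the formyl member -41.1 kcal/mol; the difference comes to 1.4 kcal/mol, and the lower value belongs to the thiazol-2-yl member. The difference, the formyl member's reaction energy less the thiazol-2-yl member's, is itself a reaction energy: that of a formal exchange, the formyl member's reaction run forwards and the thiazol-2-yl member's run backwards. On going from the gas phase to the conductor-like model of toluene the reaction energy of the thiazol-2-yl member shifts by +2.0 kcal/mol, the one of the formyl member by +2.4 kcal/mol: the difference goes from +1.0 kcal/mol to +1.4 kcal/mol, a change of 0.4 kcal/mol. In this class, where 480 pairs of 376 reactions are counted, a pair's difference changes by a median of 0.3 kcal/mol, against 1.8 kcal/mol for a reaction energy alone, both as sizes; in eight pairs out of ten the change is 0.5 kcal/mol or less; ranking is possible in the gas phase for 374 pairs: in the conductor-like model of toluene the ranking comes out the same in 364, opposite in none, too close to call in 10; this pair was itself counted. Given a further pair from this class, take the difference in the conductor-like model of toluene to be its value in the gas phase: within 0.5 kcal/mol of that value eight times out of ten; the lower member stays the lower in 364 of 374 pairs that can be ranked; the 0.3 kcal/mol of a difference compares with 1.8 kcal/mol for a reaction energy on its own: at least double; agreement between the two settings is counted; the accuracy of the continuum model is a separate matter. Held against that rule, this pair's difference changes by 0.4 kcal/mol, within the rule's 0.5 kcal/mol; in the gas phase no lower member can be named, while in the conductor-like model of toluene the thiazol-2-yl member lies lower.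

How often such an estimate holds was counted on some computed cases of the class; for further cases it may hold less often.

A basis as small as def2-SVP describes oxidised sulfur poorly. On the same geometries the more reliable ωB97M-V/def2-TZVP gives gas-phase reaction energies of -36.7 kcal/mol for the thiazol-2-yl member and -34.8 kcal/mol for the formyl member.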